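The first reaction is `C/[CH:1]=[CH:5]\N.[H]/N=[C:12](/C)[NH2:6]>>[H]/N=[C:12](/C)[C@H:1](C)[CH:5](N)[NH2:6]`, and the second reaction is `CC1N[C:7](C)(C)[C:11]1=O.[OH2:4]>>CC(N[CH:7](C)C)[C:11](=O)[OH:4]`. I read these the way I read any scheme in a colleague's notebook: see what goes in, mark the bonds that change, then look for what stands at the end that was not there at the start.

The first reaction takes a small enamine and an amidine. The enamine is a three-carbon chain: a methyl group on C1, a carbon-carbon double bond between C1 and C5, and an amino group on C5. The amidine is built around C12, which carries a methyl group, an imine nitrogen with its hydrogen, and the amino nitrogen N6. Now mark the changes. The C12-C1 bond forms. The N6-C5 bond forms. The C12-N6 bond breaks. C5-C1 drops to a single bond. Put plainly, the two alkene carbons end up in the chain between C12 and N6, and the amino nitrogen of the amidine has moved onto the other end of the old double bond.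

Now read the product. C12 still carries its methyl group and its imine nitrogen, and it now stands on C1. C1 carries a hydrogen and its methyl group, and it is drawn as a stereocentre. C5 carries a hydrogen and two amino groups, its old one and N6. That pair of amino groups on one carbon is the new feature of the product, and the amidine has become a plain imine. The calculation places the reacting atoms in a ring of four atoms at the transition state: C12, C1, C5 and N6.

All barriers here stand at ωB97M-V/def2-TZVP on geometries from B3LYP-D3(BJ)/def2-SVP in the gas phase; each barrier is counted from the separated molecules. Temperature 298.15 K; zero-point and thermal terms from a frequency calculation at B3LYP-D3(BJ)/def2-SVP. For the first reaction, in kcal/mol: 54.5 in electronic energy, 55.8 with zero-point energy, 54.5 as an enthalpy, 69.5 as a free energy (harmonic, 1 atm), 67.6 as a free energy (low modes after Grimme, 1 M).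

The second reaction starts from a ketone built into a four-membered ring, and from water. Walk round the ring and you meet a carbon with a methyl group and a hydrogen, then the ring nitrogen with its hydrogen, then C7 with two methyl groups, then the carbonyl carbon C11, which is bonded back to the methyl-bearing carbon. Water brings O4 and H4. The C7-C11 bond breaks, and that opens the ring. The O4-H4 bond breaks as well. The C7-H4 bond forms. The C11-O4 bond forms. Water has in effect been split across the ring bond, its hydrogen going to one carbon and its oxygen to the other.

The product shows it clearly. C7, with its two methyl groups and the former H4, is now an isopropyl group on the nitrogen. C11 keeps its carbonyl oxygen and now bears O4 as a hydroxyl group. The ketone has become a carboxylic acid, and the ring is gone. What stands at the end is an open chain, an amino acid with an isopropyl group on its nitrogen. At its transition state the reacting atoms again form a ring of four atoms, here C7, H4, O4 and C11.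

From electronic energy to free energy, the second reaction's barrier in kcal/mol reads 56.5 (electronic energy), 55.8 (zero-point energy added), 54.5 (enthalpy), 66.0 (free energy, harmonic, 1 atm), 64.0 (free energy, low modes after Grimme, 1 M). At 298.15 K a move of the standard state from 1 atm to 1 M takes 1.9 kcal/mol (RT ln 24.46) off both free-energy barriers: two molecules become one saddle point in each reaction. The low modes' treatment after Grimme moves the first reaction's barrier by 0.0 and the second's by -0.1 kcal/mol in the last step, apart from the standard state.

Look again at the two drawings. Each has a ring of four reacting atoms at its transition state, and each makes a new bond from carbon to a heteroatom: carbon to nitrogen in the first reaction, carbon to oxygen in the second reaction. The first reaction builds a carbon-carbon bond, and the second reaction breaks one. The first drawing has no ring on either side, while the second drawing has a ring on its left and none on its right. The first drawing has five carbons and three nitrogens on each side; the second drawing has six carbons, one nitrogen and two oxygens. One ends with an imine and two amino groups, the other with a secondary amine and an acid. Hydrogen marks the line along which these two are set next to each other: one or more of the bonds that form or break in the second reaction end at a hydrogen atom, in the first reaction none does; both start from two molecules and end as one; the two are paired because their electronic barriers lie within 5.0 kcal/mol, their heavy atoms within three, they share no molecule and are not of one class. The second reaction's barrier is the higher by 2.0 kcal/mol in electronic energy and the lower by 3.6 kcal/mol in free energy (low modes after Grimme, 1 M): the two have changed places. Zero-point energy gives +2.0, the step to enthalpy 0.0, the step to free energy +3.5 and the last step +0.1 kcal/mol to the first reaction's barrier less the second's; a plus raises the first reaction's barrier against the second's. No other step moves the gap as far as the step to free energy does; in 42 of every 100 pairs of this kind (a hydrogen at the changing bonds in one reaction alone; both from two molecules to one) chosen as this one is, computed alike, in which one step leads at all, the same step leads. From enthalpy to free energy (harmonic, 1 atm) the first reaction's barrier shifts by +15.0 and the second reaction's by +11.5 kcal/mol; 3.5 kcal/mol lies between the two steps, and the higher one is the first reaction's. The first reaction's step from enthalpy to free energy (harmonic, 1 atm), +15.0 kcal/mol, by its parts: +10.7 from translation, +6.0 from rotation, -1.7 kcal/mol from vibrations. The second reaction: translation +10.2, rotation +2.9, vibrations -1.6 kcal/mol: together the step of +11.5 kcal/mol from enthalpy to free energy (harmonic, 1 atm). The gap between the two steps comes from the motion of whole molecules (translation and rotation), 3.6 kcal/mol; 0.1 kcal/mol of it is taken back by the vibrations; the larger of the two differences comes from the motion of whole molecules in 82 of 100 pairs of this kind in which this step leads. As in 67 of 100 pairs of this kind, the reaction with a hydrogen among the atoms whose bonds form or break has the lower zero-point step; this share is counted over all pairs of the kind, and asks only which zero-point step is the lower.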